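Question: how does the cation `[CH2:5]=[CH:1][C:6](=[OH+])[C:2](=[CH2:4])C(C)C` turn into the cyclic cation `CC(C)C1=C(O)[CH+]CC1`, how high is the barrier, and what does the path look like on the way?

Answer: One bond has to be made, C5-C4, and no bond has to be broken outright. C5-C1 drops to a single bond, C2-C4 drops to a single bond, C2-C6 rises to a double bond, and the bond from C6 to oxygen drops to a single bond. The whole change is written `CC(C)[C:2]([C:6](=[OH+])[CH:1]=[CH2:5])=[CH2:4]>>CC(C)[C:2]1=[C:6](O)[CH+:1][CH2:5][CH2:4]1`.

Reading the labelled reactant `CC(C)[C:2]([C:6](=[OH+])[CH:1]=[CH2:5])=[CH2:4]` along its chain gives the sequence C4, C2, C6, C1, C5. C4 is a methylene end, joined by a double bond to C2, and C5 is the other methylene end, joined by a double bond to C1. C2 also carries the isopropyl group. C6 stands in the middle of the chain and carries the oxygen, which bears one hydrogen and the formal positive charge. C4 and C5 stand at the two ends of the chain, so joining them closes a ring.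

The product holds a five-membered ring. In its labelled form, `CC(C)[C:2]1=[C:6](O)[CH+:1][CH2:5][CH2:4]1`, C4 and C5 are ring members with two hydrogens each, C6 carries a hydroxyl group, and the formal positive charge stands on C1. The isopropyl group remains on C2.

Three things are open. How high is the barrier to this ring closure? Where along the path does the transition state lie? And does the path pass through an intermediate on its way to the product?

For all that comes now, energies are given in electronic energy at B3LYP-D3(BJ)/def2-SVP in the gas phase, unless something else is named, and a barrier is counted from the minimum at the reactant end of the path. Throughout, by bond order is meant the Wiberg bond order in the IAO basis.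

The atoms to look at are the two chain ends, C4 and C5. In the calculation, 2% into the stretch of the path in which the bonds change, the electronic energy at B3LYP-D3(BJ)/def2-SVP in the gas phase stands at 5.3 kcal/mol above the minimum at the reactant end of the path; C5-C4 is 2.67 Å long (bond order 0.09).

The next place to look at is the top of the climb. On the computed path, the transition state comes at 48% of the stretch of the path in which the bonds change. The climb to the transition state meets a barrier in electronic energy above the minimum at the reactant end of the path at B3LYP-D3(BJ)/def2-SVP in the gas phase that comes to 13.9 kcal/mol, and beside it stands a barrier in electronic energy above the minimum at the reactant end of the path at ωB97M-V/def2-TZVP//B3LYP-D3(BJ)/def2-SVP in the gas phase that comes to 14.5 kcal/mol.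

What kind of transition state is this? Judged by how far the bond changes have come, the transition state is early. The new bond is the one to keep following from here on. C5-C4 reaches half of its change at 57% of the stretch of the path in which the bonds change.

And the path as a whole, does anything interrupt it? The path runs in one stage.

The last place to look at is the closing ring, at the end of the stretch. There, 97% into the stretch of the path in which the bonds change, the electronic energy at B3LYP-D3(BJ)/def2-SVP in the gas phase stands at 7.5 kcal/mol below the minimum at the reactant end of the path; C5-C4 is 1.61 Å long (bond order 0.94).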